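Student: Which bonds change in this step, and what margin do I keep when I estimate the barrier of a further step like it?

Tutor: Begin with the groups on the drawing, `C=[C:3](C)[O:7]/[C:9](C)=[N:1]/O>>C=[C:3](C)[N:1](O)[C:9](C)=[O:7]`. C3 bears a methyl group and, through its double bond, a methylene end. C9 bears a methyl group, and N1 bears a hydroxyl group. O7 stands between C3 and C9, linking an alkenyl group to the carbon of an oxime.

What changes in this step is this: a carbon-nitrogen bond forms, a carbon-oxygen bond breaks, a carbon-oxygen single bond becomes a double bond and a carbon-nitrogen double bond becomes a single bond; the class of this step holds steps that start from one molecule, taken from two public data sets and computed anew, that share one pattern of such changes with it. For the class it counts which bonds change and which of them share an atom, nothing else in the molecule; no member has more than 9 non-hydrogen atoms.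

In the reactant the four reacting atoms run as an open chain, C3, O7, C9, N1, and the two ends of that chain are the atoms that become bonded. C3-N1 is the new bond, and C3-O7 breaks in the same step. At the saddle point these four atoms form a ring. C9-O7 rises to a double bond, and C9-N1 drops to a single bond. The product is an amide with a hydroxyl group on its nitrogen: O7 is the carbonyl oxygen on C9, and N1 bears C3 and C9 as well as the hydroxyl group. Reactant and product share one formula, so the step is a rearrangement of one molecule.

One level throughout, B3LYP-D3(BJ)/def2-SVP, geometries and harmonic frequencies included; 298.15 K, an ideal gas at 1 atm; in this class one molecule passes through the saddle point; each barrier is taken from the minimum at the reactant end of the path. To the electronic barrier are added the changes in zero-point energy and thermal enthalpy and the entropy term, which is minus the temperature times the change in entropy. For this step the calculation gives 46.9 kcal/mol in electronic energy and 45.9 kcal/mol in free energy: its correction is -1.0 kcal/mol. 46 of this class's steps give a median correction of -1.9 kcal/mol; their middle four fifths span -3.6 kcal/mol to -0.4 kcal/mol; the step told here lies inside that range. Taking 1.9 kcal/mol off the electronic barrier of each of these steps gave the one in free energy to within 1.7 kcal/mol in at least four cases in five: the margin to keep. What the median correction gives here, 45.0 kcal/mol, misses the computed 45.9 kcal/mol by 0.9 kcal/mol: inside the margin.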